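The question is how the four-membered ring of `N#CC[C@H:2]1[CH2:9][O:3][C:6]1=O` comes apart into `N#CCC=C=O` and `C=O`, how high the barrier stands and what the transition state looks like.

The forecaster thought at once of a cycloaddition run backwards, in which both ring bonds would go in a single event. The structures as drawn give the atoms of that event. C2 carries the cyanomethyl group and is bonded to C9 and to the carbonyl carbon C6, and O3 links C9 to C6. When C2-C9 breaks and O3-C6 breaks, C2-C6 rises to the double bond of the ketene and C9-O3 rises to the double bond of formaldehyde. The cyanomethyl group stays on C2, and the carbonyl oxygen stays on C6. Four bonds therefore change in this one step: two break, and two others rise in order.

The forecaster reasoned that orbital symmetry would disfavour such a four-centre fragmentation in a suprafacial sense, so the two breaking bonds should stretch unevenly. It mistook the ester-type bond O3-C6, in fact the stronger of the two, for the weaker, and so expected it to lengthen first and further. At the transition state this bond should be stretched beyond bonding. The forecaster pictured C2-C9 as only moderately elongated, and it thought that the carbon-carbon overlap would stay significant. The forecaster expected the barrier to stay below that of a simple carbon-carbon homolysis in an alkane. The forecaster reasoned that a step forming two small molecules from one would be considerably endothermic. A step of that kind should place its transition state toward the product side, and the forecaster concluded that it would be late.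

Now to the calculation, taking the two breaking bonds one at a time. The carbon-carbon bond of the ring comes first in this account. The reactant has C2-C9 at 1.54 Å at the reactant end of the path. The optimised transition state has C2-C9 at 2.18 Å at the transition state. The forecast of 1.95 Å for C2-C9 came out 0.23 Å too short.

The carbon-oxygen bond of the ring is the next one to look at. The reactant has O3-C6 at 1.37 Å at the reactant end of the path. In the computed transition state there stands O3-C6 at 1.91 Å at the transition state. The forecast of 2.05 Å for O3-C6 came out 0.14 Å too long, which counts as a hit. By these distances, though, the guess that O3-C6 would lengthen further than C2-C9 did not hold.

Energies come next. The level is ωB97M-V/def2-TZVP//B3LYP-D3(BJ)/def2-SVP in the gas phase and the energies are given in enthalpy, unless something else is named; a barrier is counted from the reactant at its lowest located minimum. Between the two sides of the reaction the calculation finds a reaction energy in enthalpy between the separate, relaxed molecules of the two sides at ωB97M-V/def2-TZVP//B3LYP-D3(BJ)/def2-SVP in the gas phase that comes to 34.6 kcal/mol. The climb to the transition state comes out as a 60.6 kcal/mol barrier in enthalpy above the reactant at its lowest located minimum at ωB97M-V/def2-TZVP//B3LYP-D3(BJ)/def2-SVP in the gas phase. The blind forecast of 46.0 kcal/mol for the barrier in enthalpy above the reactant at its lowest located minimum at ωB97M-V/def2-TZVP//B3LYP-D3(BJ)/def2-SVP in the gas phase came out 14.6 kcal/mol too low.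

That leaves the look of the transition state, and for this the lengths give way to bond orders and charges. The bond orders are of Wiberg's kind, in the IAO basis and the charges are IAO charges, at B3LYP-D3(BJ)/def2-SVP. Along the path the bonds change in one stage. The two breaking bonds have a C2-C9 bond order of 0.38 at the transition state and an O3-C6 bond order of 0.35. The bond order of C2-C9 at the transition state, 0.38, and that of O3-C6, 0.35, are about the same. The two remaining ring bonds have a C2-C6 bond order of 1.33 at the transition state and a C9-O3 bond order of 1.43. The structure as a whole has a synchronicity of 0.96 at the transition state.

The charges belong to the two fragments in turn. The formaldehyde unit has -0.04 e on C9 at the reactant end of the path and 0.11 e on C9 at the transition state. Its oxygen has -0.35 e on O3 at the reactant end of the path and -0.45 e on O3 at the transition state. On the ketene unit, the carbon bearing the side chain has -0.18 e on C2 at the reactant end of the path and -0.28 e on C2 at the transition state. The carbonyl carbon has 0.52 e on C6 at the reactant end of the path and 0.48 e on C6 at the transition state.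

The last question is the position of the saddle point on the path. C2-C9 stands at 62% of its change in bond order, and O3-C6 stands at 68% of its change in bond order. On average the two breaking bonds stand at 65% of their change in bond order. The blind forecast that the transition state would be late holds: the transition state is late.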